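How do I read this step from its structures, and how far does its barrier depend on the kind of calculation behind it?

Start with the drawing, `[H]/N=[CH:6]\[NH:3]C.CO[C:8](C)=[CH2:7]>>[H]/N=[CH:6]\[CH2:7][C:8](C)(OC)[NH:3]C`: C6 carries one hydrogen and a double bond to an imine nitrogen that bears a hydrogen, and next to it stands N3 with a methyl group and a hydrogen, while C8 carries a methyl group and a methoxy group, with the methylene end C7 next to it. A carbon-carbon bond forms, a carbon-nitrogen bond forms, a carbon-nitrogen bond breaks and a carbon-carbon double bond becomes a single bond: this step and the other members of its class, steps that start from two molecules, taken from a public data set and computed anew, share this pattern of bonds. Membership goes by the changing bonds and by which of them share an atom, not by what else the molecules bear; the largest member has 10 non-hydrogen atoms.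

One molecule is an amidine, with C6 between its two nitrogens. The other is an enol ether, its double bond running between C7 and C8. C7-C6 forms, joining the methylene end to the amidine carbon. C8-N3 forms, joining that nitrogen to the carbon with the oxygen. N3-C6 breaks, and C8-C7 drops to a single bond. At the saddle point, C6, N3, C8 and C7 make a ring of four reacting atoms. The product is an open chain: C6 now bears C7 where N3 stood, C7 links C6 and C8, and the new bond to N3 gives C8 four non-hydrogen neighbours.

Both barriers are electronic energies in the gas phase, counted from the separated molecules, on geometries from B3LYP-D3(BJ)/def2-SVP. At B3LYP-D3(BJ)/def2-SVP this step's barrier is 55.3 kcal/mol, at ωB97M-V/def2-TZVP 59.3 kcal/mol: a move by +4.0 kcal/mol. The 217 steps of its class computed alike show +3.7 kcal/mol in the median for that change, eight of ten between +2.1 kcal/mol and +5.5 kcal/mol: this step lies inside that span. The barrier at ωB97M-V/def2-TZVP of a next step computed alike is estimated by its barrier at B3LYP-D3(BJ)/def2-SVP with the class's median added, give or take 1.8 kcal/mol: it held in eight of ten or more of these steps. 4.0 kcal/mol is this step's miss with nothing added, 0.3 kcal/mol its miss with the median added (55.3 kcal/mol gives 59.0 kcal/mol, against 59.3 kcal/mol at ωB97M-V/def2-TZVP); the second is within the allowance. This step is itself among the 217 steps counted.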